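Bonds to make and break in `COC[C@H:5]1[O:6][O:3][O:4][C@@H:8]1C>>C/[CH:8]=[O+:4]/[O-:3].COC[CH:5]=[O:6]`: C8-C5 and O3-O6 are the two that break. As drawn, from left to right, this step is a cycloreversion of a primary ozonide to a carbonyl oxide and a carbonyl compound. The primary ozonide is `COC[C@H:5]1[O:6][O:3][O:4][C@@H:8]1C`, a five-membered ring that runs C5, O6, O3, O4, C8 and back to C5. Three oxygens stand in a row in that ring, O6 in the middle of nothing special at one end, O3 in the centre and O4 at the other end, and the two ring carbons C5 and C8 are bonded to each other. Each ring carbon carries one hydrogen and one substituent. C5 bears a methoxymethyl group: a methylene carbon on C5, then an ether oxygen, then a methyl group. C8 bears a methyl group. The two ends of the ring are therefore different as drawn: the chain on C5 holds an ether oxygen one carbon away from the ring, and the group on C8 is a lone carbon.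

Cutting C8-C5 and O3-O6 splits the ring into two fragments. One fragment holds C8 with its methyl group, O4 and O3, and this is the carbonyl oxide `C/[CH:8]=[O+:4]/[O-:3]`. In it C8-O4 rises to a double bond, O4 carries the formal positive charge and O3, now a terminal oxygen, the formal negative charge. The other fragment holds C5 with its methoxymethyl group and O6, and this is the carbonyl compound `COC[CH:5]=[O:6]`. In it O6-C5 rises to a double bond, and O6 is the carbonyl oxygen. Going round the ring from C8: C8-C5 breaks, O6-C5 rises to a double bond, O3-O6 breaks, the link between O3 and O4 stays in place, and C8-O4 rises to a double bond. All five ring atoms sit on at least one of these four bonds. Each of C5 and C8 keeps its hydrogen and its substituent, and the ether oxygen and the methyl carbons stand outside the list of changing bonds.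

At B3LYP-D3(BJ)/def2-SVP in the gas phase: electronic energies, counted from the minimum at the reactant end of the path; a bond's progress is the share made of its change in Wiberg bond order between the path's two ends. 15.8 kcal/mol up to the saddle point, -6.1 kcal/mol from end to end of the path. The saddle point in numbers: C8-C5 1.92 Å (bond order 0.51) and O3-O6 2.03 Å (bond order 0.37). On the mean the two breaking bonds have come 54% of their way at the saddle point; the 32 steps of its class computed alike show a median of 54%, eight of ten between 53% and 58%: this step lies at that median. Up to a reaction energy of -10.1 kcal/mol, their median, these steps make up the more downhill half, with saddle points at a median of 54%; the other half at 56%: in this class the bonds have come less far at the saddle points of the more downhill steps; this step is of the less downhill half. Three classes, computed alike and ordered by their median reaction energies, each with that median and, behind it, the median of how far the bonds have come at its saddle points: a diimide reduction of an alkene, 222 steps: -71.4 kcal/mol, 21%; this step's class, 32 steps: -10.1 kcal/mol, 54%; an electrocyclic ring opening of a cyclobutene, 210 steps: -9.5 kcal/mol, 45%. In 0 of every 100 steps of this step's class the bond that stands in C8-C5's place is further along at the saddle point than the one in O3-O6's, in 91 the other way round; in 9 the two are level or no call can be made; for this step no call can be made.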